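Question: for the shift of the formyl group in `[CH:3]#[C:1][C@H:4]([CH:9]=O)CO` that gives `O=CC=C=CCO`, how high is the barrier at the level of the geometry, and what do the other levels give on the same structures?

Answer. At the saddle point the reacting atoms C9, C4, C1 and C3 form a ring of four. The labelled reaction is `O=[CH:9][C@H:4](CO)[C:1]#[CH:3]>>O=[CH:9][CH:3]=[C:1]=[CH:4]CO`. In the reactant the formyl carbon C9 is bonded to C4, the carbon that also bears the hydroxymethyl group and the alkyne carbon C1. C3 is the terminal alkyne carbon, with one hydrogen. In the product C9 stands on C3. So C9-C3 forms and C4-C9 breaks. C4-C1 rises to a double bond, and the triple bond C1-C3 is drawn as a double bond in the product, which leaves an allene running from C3 through C1 to C4. The carbonyl oxygen and the hydroxymethyl group keep their bonds throughout.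

What does it cost to carry a formyl group across two carbons through such a ring, and what is the energy of the allene against the alkyne? For the energies one convention applies: barriers are counted from the minimum at the reactant end of the path; unless something else is named they are given in electronic energy, in the gas phase, at B3LYP-D3(BJ)/def2-SVP. The saddle point and the minima on both sides of it were optimised at B3LYP-D3(BJ)/def2-SVP, and every other level is a single point on those structures. For the step the calculation finds a barrier in electronic energy above the minimum at the reactant end of the path at B3LYP-D3(BJ)/def2-SVP in the gas phase that comes to 54.2 kcal/mol. Between alkyne and allene it finds a -6.0 kcal/mol reaction energy in electronic energy between the minima at the two ends of the path at B3LYP-D3(BJ)/def2-SVP in the gas phase.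

What remains when the dispersion correction is left out of the name? Then the step has a barrier in electronic energy above the minimum at the reactant end of the path at B3LYP/def2-SVP//B3LYP-D3(BJ)/def2-SVP in the gas phase that comes to 54.5 kcal/mol. As for the shift, going from B3LYP-D3(BJ)/def2-SVP to B3LYP/def2-SVP//B3LYP-D3(BJ)/def2-SVP, in electronic energy in the gas phase, moves the barrier, counted from the minimum at the reactant end of the path, by 0.3 kcal/mol, which counts as about the same. The two minima are separated by a -6.1 kcal/mol reaction energy in electronic energy between the minima at the two ends of the path at B3LYP/def2-SVP//B3LYP-D3(BJ)/def2-SVP in the gas phase.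

The third level differs in both parts of its name. Here the computed result is a barrier in electronic energy above the minimum at the reactant end of the path at ωB97M-V/def2-TZVP//B3LYP-D3(BJ)/def2-SVP in the gas phase that comes to 55.5 kcal/mol. Alkyne and allene are now separated by a -2.1 kcal/mol reaction energy in electronic energy between the minima at the two ends of the path at ωB97M-V/def2-TZVP//B3LYP-D3(BJ)/def2-SVP in the gas phase. Against the geometry's own level, going from B3LYP-D3(BJ)/def2-SVP to ωB97M-V/def2-TZVP//B3LYP-D3(BJ)/def2-SVP, in electronic energy in the gas phase, raises the barrier, counted from the minimum at the reactant end of the path, by 1.3 kcal/mol.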